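The starting material is `Clc1cccc(/[CH:4]=[CH:6]/[CH2:5][N:7]=[N+:9]=[N-:1])c1`. Its methylene carbon C5 carries the azide chain through N7, with N9 in the middle of that chain and N1 at its terminus. C5 is joined to C6, and a double bond links C6 to C4, which bears one hydrogen and the meta-chlorophenyl ring. The product is `Clc1cccc([C@H:4]([N:1]=[N+:9]=[N-:7])[CH:6]=[CH2:5])c1`. There C4 holds its hydrogen, the same ring and N1, and C6 and C5 make up a terminal vinyl group.

The step drawn here, read from left to right, is a [3,3]-sigmatropic shift of an allylic azide (Winstein rearrangement).

The two drawings settle which bonds are involved: N1-C4 forms and N7-C5 breaks. In the same step C5-C6 rises to a double bond and C6-C4 drops to a single bond. Within the azide chain, N1 becomes the nitrogen on carbon and N7 becomes the terminus. The drawings leave the rest open. How long are the two carbon-nitrogen contacts at the saddle point? Do the bond being made and the bond being lost move in step?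

The optimised saddle point, with a single imaginary frequency of 276i cm-1, has lengths of 2.13 Å for N1-C4 and 2.24 Å for N7-C5 at the transition state. For comparison, the breaking bond has an N7-C5 distance of 1.48 Å at the reactant end of the path, and the forming bond has an N1-C4 distance of 1.48 Å at the product end of the path.

By bond order is meant the Wiberg bond order in the IAO basis, by charge the IAO charge, at B3LYP-D3(BJ)/def2-SVP. How far has each bond come? The saddle point carries an N1-C4 bond order of 0.34 at the transition state and an N7-C5 bond order of 0.28. Put as progress, N1-C4 has covered 36% of the way to its product bond order, and N7-C5 has covered 71% of the way to its product bond order. As for the sequence, along the path N1-C4 lags behind N7-C5. Along the carbon chain the structure has a C5-C6 bond order of 1.56 at the transition state and a C6-C4 bond order of 1.36, and in the azide chain it has an N1-N9 bond order of 1.87 and an N9-N7 bond order of 1.94.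

What becomes of the charge on the two atoms of the forming bond? The calculation places N1 with a charge of -0.19 e at the reactant end of the path and N1 with a charge of -0.32 e at the transition state. The carbon partner appears as C4 with a charge of -0.13 e at the reactant end of the path and C4 with a charge of -0.03 e at the transition state.

Where does this structure lie between the two ends of the path? On average the two forming and breaking bonds stand at 54% of their change in bond order, and this is a central transition state. In the computed profile, along the path the bonds change in one stage.

How high is the climb to this point? Unless something else is named, an energy here is a free energy (low modes after Grimme, 1 M) at ωB97M-V/def2-TZVP on geometries from B3LYP-D3(BJ)/def2-SVP in the gas phase, and a barrier is counted from the minimum at the reactant end of the path. The calculation gives a 27.5 kcal/mol barrier in free energy (low modes after Grimme, 1 M) above the minimum at the reactant end of the path at ωB97M-V/def2-TZVP//B3LYP-D3(BJ)/def2-SVP in the gas phase. And where does the step end? For the two minima, the computed result is a reaction energy in free energy (low modes after Grimme, 1 M) between the minima at the two ends of the path at ωB97M-V/def2-TZVP//B3LYP-D3(BJ)/def2-SVP in the gas phase that comes to 2.2 kcal/mol.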